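`FC(F)[C:6]([CH:2]=[C:7]=[O:1])=[O:8].C[C:10]#[CH:5]>>C[c:10]1[o:8][c:6](C(F)F)[cH:2][c:7](=[O:1])[cH:5]1`

`FC(F)[C:6]([CH:2]=[C:7]=[O:1])=[O:8].CO[C:10]#[CH:5]>>CO[c:10]1[o:8][c:6](C(F)F)[cH:2][c:7](=[O:1])[cH:5]1`

Read from left to right, both reactions drawn here are of one class: each is a [4+2] cycloaddition of an alpha-oxoketene with an alkyne to a 4H-pyran-4-one.

The single change between the two structures is the group on C10 of the alkyne: the methyl member carries a methyl group there, and the methoxy member carries a methoxy group, bonded to C10 through its oxygen. The oxoketene is the same molecule in both reactions. Its chain runs from the difluoromethyl group through the ketone carbon C6, doubly bonded to O8, to C2, which bears one hydrogen, and on to the ketene carbon C7, doubly bonded to both C2 and O1. The alkyne is terminal: C5 bears a hydrogen and is triply bonded to C10. In both members two bonds form: O8-C10, at the atom that carries the changed group, and C7-C5. No bond is drawn as breaking outright. C6-C2 rises to a double bond. O8-C6 drops to a single bond, C2-C7 drops to a single bond, and C10-C5 drops to a double bond. Each product is a six-membered ring with one oxygen in it. O8 is that ring oxygen, C7 bears O1 as a carbonyl group, C6 bears the difluoromethyl group, and C10 bears the methyl or methoxy group of its member.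

One set of geometries, from B3LYP-D3(BJ)/def2-SVP, serves both levels; which barrier is the lower is said only for gaps over 1.0 kcal/mol; the kind of energy and the medium stay the same throughout: electronic energy, in the gas phase; either member's barrier starts from the separated molecules.

At M06-2X/def2-TZVP the barrier is 19.3 kcal/mol for the methyl member and 8.7 kcal/mol for the methoxy member; the methoxy member's is the lower by 10.6 kcal/mol.

At ωB97M-V/def2-TZVP the calculation gives 18.5 kcal/mol for the methyl member and 8.3 kcal/mol for the methoxy member: the methoxy member has the lower barrier, by 10.2 kcal/mol.

Going from M06-2X/def2-TZVP to ωB97M-V/def2-TZVP, the barrier of the methyl member moves by -0.8 kcal/mol, that of the methoxy member by -0.4 kcal/mol: the gap (the methoxy member's barrier less the methyl member's) goes from -10.6 kcal/mol to -10.2 kcal/mol and so moves by 0.4 kcal/mol.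

Among 333 counted pairs that 229 reactions of the class form, the same change of level moves a barrier by 0.9 kcal/mol in the median and a pair's gap by 0.3 kcal/mol, sizes without sign; eight of ten gaps move by 0.5 kcal/mol or less; of the 231 pairs whose gap is called at M06-2X/def2-TZVP, the order at ωB97M-V/def2-TZVP is the same in 212, the reverse in none and too close to call in 19; this pair is among those counted.

If a further pair of this class is in question, the gap at ωB97M-V/def2-TZVP is estimated as the gap at M06-2X/def2-TZVP, plus or minus 0.5 kcal/mol in eight cases of ten; against a gap's 0.3 kcal/mol, a barrier's own median move is 0.9 kcal/mol: twice as much or more; these numbers are on the change of level alone, not on how true either level is.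

The gap of this pair moves by 0.4 kcal/mol, which lies within the 0.5 kcal/mol that covers eight cases of ten; the pair's order holds: the methoxy member has the lower barrier at M06-2X/def2-TZVP and at ωB97M-V/def2-TZVP.

How often such an estimate holds was counted on some computed cases of the class; for further cases it may hold less often.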